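In `N#CC[C:9]#[N+:7][S-:8]` the carbon C9 carries a methylene group, and that methylene group bears a cyano group. C9 is triply bonded to N7, which has a formal positive charge, and N7 is bonded to S8, which has a formal negative charge. The other molecule is cyclopentanone, `C1CC[C:3](=[O:4])C1`. Its ring carbon C3 is double-bonded to O4 and has a ring methylene group on each side.

What do these drawings settle? The chain of C9, N7 and S8 has two ends, and the carbonyl group offers two atoms. A ring can close only if each end finds one of those atoms, and the drawings leave two ways of pairing them. Two bonds form on either path, and they are different bonds. On one, carbon meets carbon and sulfur meets oxygen; on the other, carbon meets oxygen and sulfur meets carbon.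

The carbon to dipole carbon path forms C9-C3 and S8-O4: `N#CC[C:9]#[N+:7][S-:8].C1CC[C:3](=[O:4])C1>>N#CC[C:9]1=[N:7][S:8][O:4][C:3]12CCCC2`. The carbon to dipole carbon path: this way round is one of two ways in which these two partners could add; calculation alone does not settle which way such partners take in an experiment. The carbon to dipole sulfur path forms C9-O4 and S8-C3: `N#CC[C:9]#[N+:7][S-:8].C1CC[C:3](=[O:4])C1>>N#CC[C:9]1=[N:7][S:8][C:3]2(CCCC2)[O:4]1`. Each product, `N#CC[C:9]1=[N:7][S:8][O:4][C:3]12CCCC2` and `N#CC[C:9]1=[N:7][S:8][C:3]2(CCCC2)[O:4]1`, has a new five-membered ring. On both paths C9-N7 is drawn triple in the reactant and double in the product, and C3-O4 drops to a single bond.

Three questions stay open. How far have the new bonds come at each transition state? How high is each barrier, counted from one shared starting point? Which path has the lower barrier, and by what gap? The drawings answer none of these, and each answer needs its own number.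

Talk of how far a bond has come needs a measure. Here it is this: by bond order is meant the Wiberg bond order in the IAO basis, at B3LYP-D3(BJ)/def2-SVP. A mean over two bonds can hide a difference between them, and a careful reader asks for each bond on its own.

Start with C9-C3 and S8-O4. C9-C3 stands at 43% of its change in bond order at the transition state of the carbon to dipole carbon path, and S8-O4 stands at 32% of its change in bond order. What of the pair as a whole? The two forming bonds have made 38% of their change in bond order on average. How evenly do the two bonds move? The optimised structure has a synchronicity of 0.85 at the transition state of the carbon to dipole carbon path.

The same questions now go to the other pairing, with C9-O4 and S8-C3 as the new bonds. C9-O4 stands at 34% of its change in bond order at the transition state of the carbon to dipole sulfur path, and S8-C3 stands at 30% of its change in bond order. And the pair as a whole? The two forming bonds have made 32% of their change in bond order on average. Do these two bonds stand level with each other? C9-O4 and S8-C3 are about equally far along at the transition state of the carbon to dipole sulfur path, and the same structure has a synchronicity of 0.93 at the transition state of the carbon to dipole sulfur path.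

Progress is one question, height another. A share of bond order carries no energy, and any height needs a stated scale: the level is ωB97M-V/def2-TZVP//B3LYP-D3(BJ)/def2-SVP in the gas phase and the energies are given in electronic energy, unless something else is named; a barrier is counted from the separated molecules. Now the heights themselves: from the carbon to dipole sulfur path to the carbon to dipole carbon path the barrier in electronic energy above the separated molecules at ωB97M-V/def2-TZVP//B3LYP-D3(BJ)/def2-SVP in the gas phase goes up by 16.7 kcal/mol, from 4.6 kcal/mol to 21.3 kcal/mol. What verdict do these two barriers carry? In the calculation, the carbon to dipole sulfur path is favoured over the carbon to dipole carbon path, of the paths computed.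

What sets the two transition states apart? Take the extent of bond change, side by side: the mean share of their change in bond order that the two forming bonds have made at the transition state of the carbon to dipole carbon path, 38%, is larger than that at the transition state of the carbon to dipole sulfur path, 32%. And the evenness of the two new bonds? The synchronicity at the transition state of the carbon to dipole carbon path, 0.85, is smaller than that at the transition state of the carbon to dipole sulfur path, 0.93. Where do the two structures stand along their paths? The transition state is early in both paths.

What of the two products, each taken relaxed? The reaction energy in electronic energy between the separate, relaxed molecules of the two sides at ωB97M-V/def2-TZVP//B3LYP-D3(BJ)/def2-SVP in the gas phase on the carbon to dipole sulfur path, -43.9 kcal/mol, is lower than that on the carbon to dipole carbon path, -29.8 kcal/mol. One check remains: how do the two barriers look at the level used for the geometries? There, the barrier in electronic energy above the separated molecules at B3LYP-D3(BJ)/def2-SVP in the gas phase on the carbon to dipole carbon path, 16.9 kcal/mol, is higher than that on the carbon to dipole sulfur path, 1.6 kcal/mol.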